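The forecaster could see the structures and the bonds that change. It could see no number of the calculation.

What reaction lay before it? The step as drawn is `CC(C)=[S:9].Clc1ccc([C:2](=[O:4])[O:5][OH:7])cc1>>CC(C)=[S:9]=[O:7].Clc1ccc([C:2]([OH:4])=[O:5])cc1`. The step drawn here, read from left to right, is an oxidation of a thiocarbonyl compound at sulfur to a sulfine (a thiocarbonyl oxide) by a peracid. Partner A is `CC(C)=[S:9]`, which bears S9, and partner B is `[O:4]=[C:2]([O:5][OH:7])c1ccc(Cl)cc1`, which bears C2, O4, O5, O7 and H7.

Which bonds have to change? S9-O7 forms and H7-O4 forms, while O7-H7 breaks and O7-O5 breaks. In the acid fragment, O5-C2 rises to a double bond and C2-O4 drops to a single bond.

How high should the climb be? The forecaster reasoned that the sulfur would be a soft and eager nucleophile with a high-lying lone pair. It reasoned that the chlorine on the ring would make the leaving fragment a better leaving group. Both effects should lower the barrier above the complex.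

What should the transition state look like? The forecaster judged the reaction strongly exothermic, so the transition state should lie early. The new S9-O7 bond should then still be long. The forecaster reasoned that the proton transfer would trail the heavy atoms, so H7-O4 should remain a long contact.

What does the path look like? The path has a single stage, and its transition state has a single imaginary frequency of 324i cm-1.

Which bonds carry that motion? Of the stretching of the four forming and breaking bonds in the imaginary mode, S9-O7 makes up 53%, and of the stretching of the four forming and breaking bonds in the imaginary mode, O7-O5 makes up 45%. On the side of the proton, of the stretching of the four forming and breaking bonds in the imaginary mode, H7-O4 makes up 2%, and of the stretching of the four forming and breaking bonds in the imaginary mode, O7-H7 makes up 0%.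

How long is the new sulfur-oxygen bond at that point? The optimised structure has S9-O7 measuring 2.20 Å at the transition state. The forecast of 2.05 Å for S9-O7 was 0.15 Å too short, which counts as a hit. Next comes S9-O7 measuring 1.53 Å at the product end of the path.

And the new bond to the proton? The same structure has H7-O4 measuring 1.71 Å at the transition state. The forecast of 1.65 Å for H7-O4 was 0.06 Å too short, which counts as a hit. Its end point is H7-O4 measuring 1.01 Å at the product end of the path.

What of the two bonds that break? For the peroxide bond the path opens with O7-O5 measuring 1.42 Å at the reactant end of the path and reaches O7-O5 measuring 1.80 Å at the transition state. For the other breaking bond it opens with O7-H7 measuring 1.00 Å at the reactant end of the path and reaches O7-H7 measuring 1.00 Å at the transition state.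

How high is the climb, then? Barriers are counted from the complex of the two partners; unless something else is named they are given in electronic energy, in the gas phase, at ωB97M-V/def2-TZVP//B3LYP-D3(BJ)/def2-SVP. The calculation gives a barrier of 20.7 kcal/mol in electronic energy above the complex of the two partners at ωB97M-V/def2-TZVP//B3LYP-D3(BJ)/def2-SVP in the gas phase. The blind forecast of 11.0 kcal/mol for the barrier in electronic energy above the complex of the two partners at ωB97M-V/def2-TZVP//B3LYP-D3(BJ)/def2-SVP in the gas phase was 9.7 kcal/mol too low. The energy balance of the step is a reaction energy of -59.3 kcal/mol in electronic energy between the minima at the two ends of the path at ωB97M-V/def2-TZVP//B3LYP-D3(BJ)/def2-SVP in the gas phase.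

Which pair of frontier orbitals lies closer together? The gap from the HOMO of partner A to the LUMO of partner B at B3LYP-D3(BJ)/def2-SVP, 3.7 eV, is smaller than the gap from the HOMO of partner B to the LUMO of partner A at B3LYP-D3(BJ)/def2-SVP, 5.4 eV.

How much charge has crossed between the partners at the saddle point? By bond order is meant the Wiberg bond order in the IAO basis, by charge the IAO charge, at B3LYP-D3(BJ)/def2-SVP. In these terms, partner A has given up 0.40 e of charge at the transition state, and partner B has taken up 0.40 e of charge at the transition state.

How far has each bond come? Among the bonds being made, the bond order of H7-O4 at the transition state, 0.12, is smaller than that of S9-O7, 0.43. The bond order of O7-H7 at the transition state, 0.73, is larger than that of O7-O5, 0.54. Measured as progress, S9-O7 has covered 34% of the way to its product bond order at the transition state, and H7-O4 has covered 18% of the way to its product bond order. On the breaking side, O7-O5 has covered 45% of the way to its product bond order, and O7-H7 has covered 2% of the way to its product bond order. On average the four forming and breaking bonds stand at 25% of their change in bond order. The blind forecast that the transition state would be early holds: this is an early transition state.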